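`CC[c:1]1o[cH:7][cH:3][cH:8]1` is a five-membered ring with one oxygen atom. An ethyl group sits on C1, one of the two carbons bonded to that oxygen, while C7, the other one, bears a hydrogen. C8 is bonded to C1, C3 is bonded to C7, and C3 and C8 are bonded to each other. In `C/[N:4]=[CH:9]/c1ccoc1` a double bond joins C9 and N4. A methyl group sits on N4; on C9 sit a hydrogen and a second five-membered oxygen ring.

Which bonds can form? C1 and C7 can each take up one end of C9-N4, and there are two ways to pair them. The ortho paths join C1 to C9 and C7 to N4, as in the endo ortho reaction `CC[c:1]1o[cH:7][cH:3][cH:8]1.C/[N:4]=[CH:9]/c1ccoc1>>CC[C@@:1]12O[C@@H:7]([CH:3]=[CH:8]1)[N:4](C)[C@H:9]2c1ccoc1`: C1-C9 forms and C7-N4 forms. The meta paths pair the atoms the other way, as in the exo meta reaction `CC[c:1]1o[cH:7][cH:3][cH:8]1.C/[N:4]=[CH:9]/c1ccoc1>>CC[C@@:1]12O[C@@H:7]([CH:3]=[CH:8]1)[C@H:9](c1ccoc1)[N:4]2C`: C7-C9 forms and C1-N4 forms. Each pairing goes by two names, endo and exo, with the same new bonds and its own product: `CC[C@@:1]12[CH:8]=[CH:3][C@@H:7](O1)[N:4](C)[C@H:9]2c1ccoc1` on the exo ortho path and `CC[C@@:1]12[CH:8]=[CH:3][C@@H:7](O1)[C@H:9](c1ccoc1)[N:4]2C` on the endo meta path. On every path C9-N4, C1-C8 and C3-C7 drop to single bonds and C3-C8 rises to a double bond, and the reacting atoms form a ring of six atoms at the transition state.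

How far has each new bond come at its transition state? Here, by bond order is meant the Wiberg bond order in the IAO basis, by charge the IAO charge, at B3LYP-D3(BJ)/def2-SVP. C1-C9 has made 50% of its change in bond order at the transition state of the endo ortho path, and C7-N4 has made 51% of its change in bond order. Turning to the meta pairing, C7-C9 has made 48% of its change in bond order at the transition state of the exo meta path, and C1-N4 has made 55% of its change in bond order. Likewise C7-C9 has made 56% of its change in bond order at the transition state of the endo meta path, and C1-N4 has made 45% of its change in bond order. Back on the ortho pairing, C1-C9 has made 41% of its change in bond order at the transition state of the exo ortho path, and C7-N4 has made 60% of its change in bond order.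

Where does each transition state lie on its path? The transition state is central in all four paths.

How high are the four barriers? From here on, energies are given in electronic energy at ωB97M-V/def2-TZVP//B3LYP-D3(BJ)/def2-SVP in the gas phase and a barrier is counted from the separated molecules, unless something else is named. In rising order of the barrier in electronic energy above the separated molecules at ωB97M-V/def2-TZVP//B3LYP-D3(BJ)/def2-SVP in the gas phase: the exo meta path, 27.2 kcal/mol; the exo ortho path, 29.3 kcal/mol; the endo ortho path, 30.5 kcal/mol, and the endo meta path, 30.7 kcal/mol, about the same.

Within the exo pair, the exo meta path is favoured over the exo ortho path, of the paths computed, and the barrier in electronic energy above the separated molecules at ωB97M-V/def2-TZVP//B3LYP-D3(BJ)/def2-SVP in the gas phase of the exo meta path lies 2.1 kcal/mol below that of the exo ortho path. Across the endo and exo names, the barrier in electronic energy above the separated molecules at ωB97M-V/def2-TZVP//B3LYP-D3(BJ)/def2-SVP in the gas phase of the endo ortho path lies 3.3 kcal/mol above that of the exo meta path. For the remaining pairing, the barrier in electronic energy above the separated molecules at ωB97M-V/def2-TZVP//B3LYP-D3(BJ)/def2-SVP in the gas phase of the exo meta path lies 3.5 kcal/mol below that of the endo meta path.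

What do the reactions come to from one side to the other? The calculation arrives at a reaction energy on the endo ortho path of -2.2 kcal/mol in electronic energy between the separate, relaxed molecules of the two sides at ωB97M-V/def2-TZVP//B3LYP-D3(BJ)/def2-SVP in the gas phase. Next comes a reaction energy on the exo meta path of -2.0 kcal/mol in electronic energy between the separate, relaxed molecules of the two sides at ωB97M-V/def2-TZVP//B3LYP-D3(BJ)/def2-SVP in the gas phase. Then stands a reaction energy on the endo meta path of -1.1 kcal/mol in electronic energy between the separate, relaxed molecules of the two sides at ωB97M-V/def2-TZVP//B3LYP-D3(BJ)/def2-SVP in the gas phase. Beside it stands a reaction energy on the exo ortho path of -1.5 kcal/mol in electronic energy between the separate, relaxed molecules of the two sides at ωB97M-V/def2-TZVP//B3LYP-D3(BJ)/def2-SVP in the gas phase.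

Which of the two new bonds has come further on the ortho pairing? C7-N4 and C1-C9 are about equally far along at the transition state of the endo ortho path. Then the exo partner: at the transition state of the exo ortho path, C1-C9 is less advanced than C7-N4.

What do the transition states carry at N4, the atom that starts out in the double bond to C9? The optimised structures have N4 with a charge of -0.31 e at the transition state of the endo ortho path and N4 with a charge of -0.29 e at the transition state of the exo meta path. Beside these stand N4 with a charge of -0.34 e at the transition state of the endo meta path and N4 with a charge of -0.27 e at the transition state of the exo ortho path.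

Does the charge on N4 go along with the barrier here?

Among the four paths, in every pair that differs in both, the lower barrier in electronic energy above the separated molecules at ωB97M-V/def2-TZVP//B3LYP-D3(BJ)/def2-SVP in the gas phase goes with the less negative charge on N4 at the transition state; in two further pairs the barrier differs though that charge does not.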